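`[CH2:6]=[N+:8]=[N-:2].CC(C)N(C)[C:4]#[N:7]`

What ring do these two molecules build, and which bonds change on the way to it?

Start with the ring of five atoms in which the bonds change, C4, N7, N2, N8 and C6, and with the reaction as drawn: `[CH2:6]=[N+:8]=[N-:2].CC(C)N(C)[C:4]#[N:7]>>CC(C)N(C)[C:4]1=[N:7][N:2]=[N:8][CH2:6]1`.

The step drawn here, read from left to right, is a 1,3-dipolar cycloaddition of a diazo compound to a cyano group.

Two molecules stand on the left. Diazomethane, `[CH2:6]=[N+:8]=[N-:2]`, is a chain of three heavy atoms: C6, a methylene carbon, is double-bonded to N8, and N8 is double-bonded to the terminal N2. N8 carries the formal positive charge and N2 the formal negative charge. The partner, `CC(C)N(C)[C:4]#[N:7]`, is a cyanamide: C4 is triple-bonded to N7, and C4 also bears an amino nitrogen with a methyl group and an isopropyl group. One molecule stands on the right, the ring compound `CC(C)N(C)[C:4]1=[N:7][N:2]=[N:8][CH2:6]1`, and it has no formal charges. The diazo compound gives three ring atoms, C6, N8 and N2, and the cyano group gives two, C4 and N7. Two bonds are new. C6-C4 forms between the methylene carbon and the cyano carbon. N2-N7 forms between the terminal nitrogen of the diazo chain and the cyano nitrogen. N8, the middle atom of the chain, takes no new bond. No bond breaks outright. C6-N8 drops to a single bond, and C4-N7 drops to a double bond.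

In this class two molecules become one; a single level serves throughout, B3LYP-D3(BJ)/def2-SVP in the gas phase, for geometries and harmonic frequencies too; a reaction energy here is the product side's energy less the reactant side's, taken between the separate, relaxed molecules of the two sides; free energies are for ideal gases at 298.15 K, each species at 1 atm. The correction of this step is +16.6 kcal/mol: its reaction energy is -23.2 kcal/mol in electronic energy and -6.6 kcal/mol in free energy. By itself the entropy term is +13.3 kcal/mol: of two molecules' translation and rotation only one molecule's is left in the product; the remaining +3.3 kcal/mol of the correction comes from zero-point energy and thermal enthalpy. Leaving the class aside and counting all 22,021 computed steps in which two molecules become one, none larger than 28 non-hydrogen atoms, the corrections have their median at +18.1 kcal/mol; +16.1 kcal/mol to +19.7 kcal/mol holds four in five; where no class is known, add 18.1 kcal/mol to the electronic reaction energy and keep a margin of 2.0 kcal/mol. The margin is too narrow for some kinds of joining, though, whose correction is only about 15 kcal/mol. Set apart as this class, 63 counted steps show a median correction of +17.2 kcal/mol, with +15.9 kcal/mol to +17.8 kcal/mol for four in five; the step told here stands inside that range. For a further step of the class: add 17.2 kcal/mol to its electronic reaction energy to obtain the one in free energy; margin 1.3 kcal/mol, that range's farthest reach from its median; such a margin covers the correction alone and says nothing of how accurate either reaction energy is. Here the rule by the count of molecules yields -5.1 kcal/mol and the calculation -6.6 kcal/mol: a gap of 1.5 kcal/mol, inside that rule's margin of 2.0 kcal/mol. The class's rule, worked likewise: -23.2 kcal/mol plus 17.2 kcal/mol gives -6.0 kcal/mol, 0.6 kcal/mol from the computed -6.6 kcal/mol, inside the class's margin of 1.3 kcal/mol; here the class's rule comes nearer.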